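`C=C/[CH:8]=[N+:3](/C)[O-:2].N#CC[C:1]#[CH:6]>>C=C[C@H:8]1[N:3](C)[O:2][CH:6]=[C:1]1CC#N`

`C=C/[CH:8]=[N+:3](/C)[O-:2].FC(F)[C:1]#[CH:6]>>C=C[C@H:8]1[N:3](C)[O:2][CH:6]=[C:1]1C(F)F`

One class holds both reactions shown: taken from left to right as drawn, either one is a 1,3-dipolar cycloaddition of a nitrone to an alkyne.

The cyanomethyl member and the difluoromethyl member start from the same nitrone, in which C8 is doubly bonded to the positively charged N3, and N3 carries the negatively charged O2. Its partner on the left-hand side is a terminal alkyne in each case, with C1 triply bonded to C6 and a hydrogen on C6. The right-hand side of each reaction is a single molecule containing a five-membered ring of C8, N3, O2, C6 and C1. Two bonds form in both members: C8-C1 and O2-C6. C8-N3 drops to a single bond, and C1-C6 drops to a double bond. The formal charges on N3 and O2 are gone on the right-hand side. The one changed group sits on C1: a cyanomethyl group in the cyanomethyl member, a difluoromethyl group in the difluoromethyl member. The first is attached through its methylene carbon, the second through the carbon bearing both fluorines. On the left-hand side, the group stands on an alkyne carbon; on the right-hand side, it stands on a ring carbon. On both sides, that carbon is C1, an atom whose bonds change.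

The reaction energies compared come from the single level B3LYP-D3(BJ)/def2-SVP, for the gas phase; right-hand side less left-hand side, taken between the separate, relaxed molecules of the two sides: that is either member's reaction energy; lower means more negative or less positive, and a lower member is named only where the two differ by more than 1.0 kcal/mol; the same structures, optimised at B3LYP-D3(BJ)/def2-SVP, are used for both kinds of energy, and the harmonic frequencies come from that level; in the free energies the temperature is 298.15 K and each molecule is an ideal gas at 1 atm; two molecules end as one in both reactions: translation and rotation are given up for vibration, a loss of entropy that the free energy counts and the electronic energy does not. The reaction energies in electronic energy are -46.2 kcal/mol (the cyanomethyl member) and -49.0 kcal/mol (the difluoromethyl member); the difference comes to 2.8 kcal/mol, and the lower value belongs to the difluoromethyl member. In free energy the cyanomethyl member shows a reaction energy of -29.7 kcal/mol, the difluoromethyl member one of -32.5 kcal/mol: the difluoromethyl member is lower in reaction energy by 2.8 kcal/mol. The difluoromethyl member's reaction energy less the cyanomethyl member's equals the energy of an exchange on paper, in which the difluoromethyl member's reaction runs forwards and the cyanomethyl member's backwards. The cyanomethyl member's reaction energy shifts by +16.5 kcal/mol between electronic energy and free energy; the difluoromethyl member's shifts by +16.5 kcal/mol: the difference stays at -2.8 kcal/mol, the same to the tenth. For this class the count runs over 480 pairs, which draw on 459 reactions: one reaction energy shifts by 16.8 kcal/mol and a pair's difference by 0.5 kcal/mol (median sizes); in eight pairs out of ten the difference changes by 1.1 kcal/mol at most; a lower member can be named in electronic energy in 313 pairs: in free energy the same member is lower in 283, the other in none, and the call is too close in 30; this pair is one of the pairs counted for the class. For one more pair from the class, no correction is applied: the difference in electronic energy is taken over in free energy, and eight times out of ten that misses by 1.1 kcal/mol or less; in 283 of the 313 ranked pairs the lower member stays the same; single reaction energies are shifted at least twice as much, 16.8 kcal/mol against 0.5 kcal/mol in the median; agreement between the two settings is counted; the accuracy of the harmonic treatment is a separate matter. The rule holds exactly here: the difference is the same to the tenth at both settings; and the difluoromethyl member keeps the lower reaction energy from electronic energy to free energy.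

How often such an estimate holds was counted on some computed cases of the class; for further cases it may hold less often.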